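A: One thing changes between the two reactions: the partner of the substrate. One reaction is `FC(CCC(N1CCC(c2n[c:7](cnc2)[Cl:6])CC1)=O)(F)F.CC(C)[O-:8]>>FC(F)(F)CCC(=O)N1CCC(c2cnc[c:7]([O:8]C(C)C)n2)CC1.[Cl-:6]`, the other `C(C(N1CCC(c2cnc[c:7]([Cl:6])n2)CC1)=O)CC(F)(F)F.c1c(F)cc[c:5]([O-:8])c1>>C1CC(c2cnc[c:7]([O:8][c:5]3ccc(cc3)F)n2)CCN1C(CCC(F)(F)F)=O.[Cl-:6]`. Each step is an attack of an anionic nucleophile on a halogen-bearing aromatic carbon.

B: Which of the reacting atoms belong to the change?

A: O8 does, the oxygen with the formal negative charge. In the isopropoxide, O8 is bonded to a saturated carbon that carries two methyl groups. In the 4-fluorophenoxide, O8 is bonded to C5, a carbon of a benzene ring that carries a fluorine opposite C5.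

B: And the substrate?

A: It is common to both, with Cl6 on C7. In both reactions C7-O8 forms and C7-Cl6 breaks.

B: Then three questions are open. How high is each barrier? How long are those two bonds at each transition state? What is the reaction energy of each member?

A: Take the barrier. A neural network potential named OrbMol v2 supplied both energies and geometries. Counting starts at the partners' complex, in gas-phase electronic energy, unless noted. As for the barrier, going from the isopropoxide member to the 4-fluorophenoxide member raises the barrier by 5.0 kcal/mol, from 5.1 kcal/mol to 10.1 kcal/mol. The path was followed from a single initial conformer.

B: The change sits at O8. The bond to ask about next is C7-O8. How long is it at each transition state?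

A: The calculation finds that C7-O8 at the transition state of the 4-fluorophenoxide member, 1.80 Å, is shorter than that bond at the transition state of the isopropoxide member, 2.16 Å.

B: Now C7-Cl6, the bond that breaks. What does it measure at each transition state?

A: For that bond, C7-Cl6 at the transition state of the isopropoxide member, 1.76 Å, is shorter than that bond at the transition state of the 4-fluorophenoxide member, 1.80 Å.

B: And the two sides of the step? What separates reactants from products in energy?

A: Computed for both members, the reaction energy from one end of the path to the other, the products lying together as one complex for the isopropoxide member, -52.5 kcal/mol, is lower than that for the 4-fluorophenoxide member, -26.7 kcal/mol. The potential was built to copy ωB97M-V with def2-TZVPD. A shift fitted to DFT on steps of this kind lowered the energy of the saddle point by three tenths of a kcal/mol.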